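Notes to self on the chlorofuran cycloaddition. What the forecaster could see: the two drawn reactants, the drawn product, the list of bonds that change, the endo, s-cis arrangement, and the method that was asked about. What it did not see: any energy, length or bond order from the calculation.

The whole step is `Cl[c:7]1o[cH:1][cH:4][cH:3]1.O=C/[CH:5]=[CH:2]/c1ccco1>>O=C[C@H:5]1[C@:7]2(Cl)O[C@@H:1]([CH:4]=[CH:3]2)[C@@H:2]1c1ccco1`. To fix names, partner A is `Cl[c:7]1[cH:3][cH:4][cH:1]o1`, which bears C1, C3, C4 and C7, and partner B is `O=C/[CH:5]=[CH:2]/c1ccco1`, which bears C2 and C5. Reading the drawing: C7 carries the chlorine and sits next to the ring oxygen, C1 is the unsubstituted carbon on the other side of that oxygen, and C3 and C4 are the two ring carbons between them. In the other molecule C5 is joined to the aldehyde carbon and C2 bears the furyl ring. Two bonds form, C7-C5 and C1-C2, and the reacting atoms make a ring of six atoms at the transition state. In the product C3-C4 rises to a double bond, and C5-C2 drops to a single bond.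

Now the forecast, retold briefly. The forecaster reasoned that the aldehyde pulls electron density out of the chain, so that C2 should be the electrophilic end. It thought that the furyl ring on C2 would soften this somewhat. On the other molecule the forecaster judged the chlorine to be a weak donor and a withdrawer at once, and it expected the chlorine to hinder approach at C7. The forecaster concluded that C1 should reach toward C2 readily, and that C7-C5 would stay clearly the longer contact at the saddle point. For the barrier, the forecaster argued that the furan ring would give up its special stabilisation on reacting, and that joining two molecules would cost entropy on top. It also thought that an extended conjugated aldehyde should be a weak activator. As to position, the forecaster reasoned that the furan ring would already be much disturbed while one new bond would still be incomplete, so it expected a central transition state.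

On to the optimised saddle point, geometry before energy. The chlorine-bearing end shows C7-C5 at 2.27 Å at the transition state. For this contact, the forecast of 2.65 Å for C7-C5 is 0.38 Å longer than the calculated value. At the unsubstituted end the structure has C1-C2 at 1.93 Å. The forecast of 2.15 Å for C1-C2 is 0.22 Å longer than the calculated value.

The next question is how far the bonds have come. A convention for these notes: charges are IAO charges and bond orders are Wiberg bond orders in the IAO basis, at B3LYP-D3(BJ)/def2-SVP. With that settled, C7-C5 stands at 36% of its change in bond order at the transition state, and C1-C2 stands at 58% of its change in bond order. Over both, the two forming bonds have made 47% of their change in bond order on average. On where the saddle point lies along the way, the blind forecast that the transition state would be central holds: this is a central transition state.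

Two further items worth keeping for later. The movement of electrons between the molecules is this: partner A has given up 0.18 e of charge at the transition state. For the orbitals, the gap from the HOMO of partner A to the LUMO of partner B at B3LYP-D3(BJ)/def2-SVP, 4.0 eV, is smaller than the gap from the HOMO of partner B to the LUMO of partner A at B3LYP-D3(BJ)/def2-SVP, 6.3 eV.

Finally the energies, and the convention comes with them: energies are given in free energy (harmonic, 1 M) at ωB97M-V/def2-TZVP//B3LYP-D3(BJ)/def2-SVP in the gas phase, unless something else is named, and a barrier is counted from the separated molecules. The decomposition is in a different kind of energy, noted as such: the 24.5 kcal/mol of electronic energy to distort partner A, the 17.5 kcal/mol of electronic energy to distort partner B and the electronic interaction energy of -23.9 kcal/mol between them add up to the barrier of 18.1 kcal/mol in electronic energy above the separated molecules at B3LYP-D3(BJ)/def2-SVP in the gas phase. The height of the step comes out as a barrier in free energy (harmonic, 1 M) above the separated molecules at ωB97M-V/def2-TZVP//B3LYP-D3(BJ)/def2-SVP in the gas phase that comes to 32.0 kcal/mol. Against that number, the blind forecast of 30.0 kcal/mol for the barrier in free energy (harmonic, 1 M) above the separated molecules at ωB97M-V/def2-TZVP//B3LYP-D3(BJ)/def2-SVP in the gas phase lies 2.0 kcal/mol under the calculated value and counts as a hit.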